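How much does the barrier of this step depend on the level of theory, when the optimised structures stay as they are?

Let us take the reaction as drawn, `O=[C:9]([N:2]=[N+:8]=[N-:1])[C:5]1(c2ccco2)CC1>>[N:1]#[N:8].O=[C:9]=[N:2][C:5]1(c2ccco2)CC1`, and read the bonds off it. C5-N2 forms, C5-C9 breaks and N2-N8 breaks. C9-N2 rises to a double bond, and N1 and N8 leave as a molecule of nitrogen, drawn with a triple bond between them. C5 belongs to a three-membered ring and carries a furan ring, and both stay on it in the product, where its new partner is N2.

As drawn, from left to right, this step is a Curtius rearrangement.

You are asking about levels, so let me say what was done with the structures. The saddle point and the minima on both sides were optimised at B3LYP-D3(BJ)/def2-SVP, and every other level here is a single point on those geometries. Three things are open. How high is the saddle point above the reactant? How far does that number differ from one level to another? And what does each level give for the energy between the separate molecules of the two sides?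

We need a convention before any energy: the level is B3LYP-D3(BJ)/def2-SVP in the gas phase and the energies are given in electronic energy, unless something else is named; a barrier is counted from the reactant at its lowest located minimum.

We begin with the level of the geometries themselves. Here the step has a barrier in electronic energy above the reactant at its lowest located minimum at B3LYP-D3(BJ)/def2-SVP in the gas phase that comes to 38.7 kcal/mol. For the two sides of the equation, the calculation has a reaction energy of -41.4 kcal/mol in electronic energy between the separate, relaxed molecules of the two sides at B3LYP-D3(BJ)/def2-SVP in the gas phase.

Now we can go from level to level, one functional after another. The first single point keeps the functional of the geometries, changes the basis set alone, and gives the step a barrier in electronic energy above the reactant at its lowest located minimum at B3LYP-D3(BJ)/6-31G(d)//B3LYP-D3(BJ)/def2-SVP in the gas phase that comes to 33.7 kcal/mol. Going from B3LYP-D3(BJ)/def2-SVP to B3LYP-D3(BJ)/6-31G(d)//B3LYP-D3(BJ)/def2-SVP, in electronic energy in the gas phase, lowers the barrier, counted from the reactant at its lowest located minimum, by 5.0 kcal/mol. The two sides of the equation come out with a reaction energy of -42.0 kcal/mol in electronic energy between the separate, relaxed molecules of the two sides at B3LYP-D3(BJ)/6-31G(d)//B3LYP-D3(BJ)/def2-SVP in the gas phase.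

Two levels remain, and they share a functional of their own. The first of this pair gives the step a barrier in electronic energy above the reactant at its lowest located minimum at ωB97X-D/6-311+G(d,p)//B3LYP-D3(BJ)/def2-SVP in the gas phase that comes to 34.6 kcal/mol. Going from B3LYP-D3(BJ)/def2-SVP to ωB97X-D/6-311+G(d,p)//B3LYP-D3(BJ)/def2-SVP, in electronic energy in the gas phase, lowers the barrier, counted from the reactant at its lowest located minimum, by 4.1 kcal/mol. Its figure for the two sides is a reaction energy of -48.6 kcal/mol in electronic energy between the separate, relaxed molecules of the two sides at ωB97X-D/6-311+G(d,p)//B3LYP-D3(BJ)/def2-SVP in the gas phase.

The last single point, with the same functional and another basis set, gives the step a barrier in electronic energy above the reactant at its lowest located minimum at ωB97X-D/def2-TZVP//B3LYP-D3(BJ)/def2-SVP in the gas phase that comes to 35.6 kcal/mol. Going from B3LYP-D3(BJ)/def2-SVP to ωB97X-D/def2-TZVP//B3LYP-D3(BJ)/def2-SVP, in electronic energy in the gas phase, lowers the barrier, counted from the reactant at its lowest located minimum, by 3.0 kcal/mol. For the two sides of the equation, we finish with a reaction energy of -48.8 kcal/mol in electronic energy between the separate, relaxed molecules of the two sides at ωB97X-D/def2-TZVP//B3LYP-D3(BJ)/def2-SVP in the gas phase.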